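Look at what sits on the reacting atoms in the step in front of you: `COC[N:1]=[N+:2]=[N-:7].CC[C:8](C)=[CH2:5]>>CC[C@:8]1(C)[N:7]=[N:2][N:1](COC)[CH2:5]1`. As drawn, from left to right, this step is a 1,3-dipolar cycloaddition of an azide to an alkene.

What do you find on the azide, methoxymethyl azide? N1 carries the methoxymethyl group, while N2 and N7 carry no substituent; N2 is drawn with a formal positive charge and N7 with a formal negative charge. And on the alkene? C5 is a methylene end with its two hydrogens, and C8 bears one methyl group and one ethyl group.

Which atoms meet? You pair N1 with C5 and N7 with C8, so two new bonds form: N1-C5 and N7-C8. What changes among the bonds already there? C5-C8 drops to a single bond, and so does N1-N2.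

What do you have on the product side? One molecule, with a ring of five atoms: N1, N2, N7, C8 and C5, that is, three nitrogens in a row and two carbons. It is drawn with no formal charges. C8 now has four different neighbours: N7, C5, the methyl group and the ethyl group. That makes it a stereocentre, and the product is drawn with one configuration there.

Both levels are run on one set of geometries, from B3LYP-D3(BJ)/def2-SVP; the energies are electronic, in the gas phase; reaction energies are differences between the separate, relaxed molecules of the two sides. The reaction energy of this step is -30.8 kcal/mol at B3LYP-D3(BJ)/def2-SVP, -23.4 kcal/mol at B3LYP-D3(BJ)/def2-TZVP; that is a shift of +7.4 kcal/mol. Over 636 counted steps of this class, the shift has a median of +6.8 kcal/mol, eight of ten from +6.1 kcal/mol to +8.1 kcal/mol; this step is among those counted and lies inside that span. As to a further step of the class, the class's rule gives that step's reaction energy at B3LYP-D3(BJ)/def2-TZVP as the one at B3LYP-D3(BJ)/def2-SVP plus 6.8 kcal/mol, allowing 1.3 kcal/mol (how far that span reaches from its median); that margin is on the change of level alone. Worked on this step, -30.8 kcal/mol plus 6.8 kcal/mol makes -24.0 kcal/mol, where B3LYP-D3(BJ)/def2-TZVP gives -23.4 kcal/mol, a gap of 0.6 kcal/mol, inside the margin. On the same geometries the more reliable ωB97M-V/def2-TZVP gives this step a reaction energy of -33.5 kcal/mol.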